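How do I work through the step between this sulfine and this alkyne, and what happens to its barrier from one kind of calculation to another?

Start with the structures as drawn: `C/[C:6](c1cccc([N+](=O)[O-])c1)=[S+:8]\[O-:5].FC(F)(F)[C:3]#[C:7]C(F)(F)F>>C[C@@:6]1(c2cccc([N+](=O)[O-])c2)[S:8][O:5][C:7](C(F)(F)F)=[C:3]1C(F)(F)F`. As drawn, from left to right, this step is a 1,3-dipolar cycloaddition of a sulfine (a thiocarbonyl oxide) to an alkyne.

Take the sulfine first. Its central carbon, C6, carries a methyl group and a phenyl ring, and that ring has a nitro group meta to its link with C6. C6 is double-bonded to S8, and S8 bears O5. S8 has a formal positive charge and O5 a formal negative charge, and these three atoms form the dipole. Now the alkyne. C3 and C7 are joined by a triple bond, and each carries a trifluoromethyl group. The two alkyne carbons are alike as drawn, and the labels tell them apart: C3 meets C6, and C7 meets O5.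

Next, the bonds. C6-C3 forms, a new bond from the sulfine's carbon to one alkyne carbon. O5-C7 forms, a new bond from the sulfine's oxygen to the other alkyne carbon. C6-S8 drops to a single bond. C3-C7 is drawn as a triple bond on the left and as a double bond on the right. At the saddle point, the reacting atoms form a ring of five atoms.

The product holds a new five-membered ring with sulfur and oxygen side by side, and it carries neither formal charge. C6 now bears four different groups: the methyl group, the nitrophenyl ring, S8 and C3. C7 now bears O5 beside its trifluoromethyl group.

Electronic energies in the gas phase, barriers from the separated molecules; both levels on geometries from B3LYP-D3(BJ)/def2-SVP. At B3LYP/def2-SVP this step's barrier is 15.0 kcal/mol, at B3LYP-D3(BJ)/def2-SVP 4.3 kcal/mol: a move by -10.7 kcal/mol. In its class, 511 steps computed alike, the same change comes to -8.9 kcal/mol in the median and to between -10.6 kcal/mol and -6.8 kcal/mol in eight of ten: this step lies under the lower end of that span. For a next step of this class computed alike: add the class's median to the barrier at B3LYP/def2-SVP and allow for 2.1 kcal/mol: so near the sum came to the barrier at B3LYP-D3(BJ)/def2-SVP in eight of ten or more of these steps. For this step the sum is 6.1 kcal/mol and the barrier at B3LYP-D3(BJ)/def2-SVP 4.3 kcal/mol: 1.8 kcal/mol apart, within the allowance. A basis as small as def2-SVP describes oxidised sulfur poorly. This step's barrier is better taken from ωB97M-V/def2-TZVP, which on the same geometries gives 14.2 kcal/mol.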